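`N#CC[C:2]1([F:4])[N:3]=[N:5]1>>N#CC[C:2][F:4].[N:3]#[N:5]`

`CCCC[C:2]1([F:4])[N:3]=[N:5]1>>CCCC[C:2][F:4].[N:3]#[N:5]`

The pair shown is made of two reactions of a single class: each time, from left to right as drawn, a loss of dinitrogen from a diazirine to a carbene.

The single change between the two structures is one group: a cyano group in the cyano member, a propyl group in the propyl member. On each left-hand side stands one molecule, a three-membered ring of C2, N3 and N5 with a double bond between N3 and N5; C2 also bears F4 and a methylene carbon. On each right-hand side stand two molecules: the carbene centred on C2, and dinitrogen, made of N3 and N5. In both members the bonds C2-N3 and C2-N5 are gone, and the right-hand side has a triple bond between N3 and N5 where the left-hand side has the double bond. On each side the changed group sits further off from the atoms whose bonds change: the methylene carbon stands between it and C2.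

A difference of 1.0 kcal/mol or less is too close to call; above that, the lower reaction energy is the more negative or less positive one; a reaction energy is, for both members, the difference between the separate, relaxed molecules of the two sides, left-hand side subtracted from right-hand side; the four reaction energies are electronic energies, computed for the gas phase; structures are not part of the comparison: reactants and products are those optimised at B3LYP-D3(BJ)/def2-SVP for both levels.

At M06-2X/def2-TZVP the reaction energy of the cyano member is 8.9 kcal/mol and that of the propyl member 10.2 kcal/mol, so that the cyano member lies 1.3 kcal/mol lower.

For the reaction energy at ωB97M-V/def2-TZVP the calculation returns 5.9 kcal/mol for the cyano member and 7.2 kcal/mol for the propyl member: a difference of 1.3 kcal/mol, and the cyano member lies lower.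

The propyl member's reaction energy less the cyano member's equals the energy of an exchange on paper, in which the propyl member's reaction runs forwards and the cyano member's backwards.

From M06-2X/def2-TZVP to ωB97M-V/def2-TZVP, -3.0 kcal/mol is the shift of the cyano member's reaction energy and -3.0 kcal/mol that of the propyl member's; the difference is +1.3 kcal/mol both times: unchanged to the tenth.

From 78 reactions of this class 102 pairs were formed and counted: the median sizes are 2.8 kcal/mol for the shift of a reaction energy and 0.2 kcal/mol for the change of a difference; in eight pairs out of ten the change stays at 0.5 kcal/mol or less; a lower member can be named at M06-2X/def2-TZVP in 58 pairs: at ωB97M-V/def2-TZVP the same member is lower in 57, the other in none, and the call is too close in 1; this pair is one of the pairs counted for the class.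

On a further pair from this class, carry the difference at M06-2X/def2-TZVP over unchanged; eight times out of ten the difference at ωB97M-V/def2-TZVP lies within 0.5 kcal/mol of that; the lower member stays the lower in 57 of 58 pairs that can be ranked; one reaction energy alone shifts by 2.8 kcal/mol in the median, at least double the 0.2 kcal/mol of a difference; whether either level is right in itself, these counts do not say.

In this pair the difference is the same to the tenth at both settings, within the rule's 0.5 kcal/mol; and the cyano member keeps the lower reaction energy from M06-2X/def2-TZVP to ωB97M-V/def2-TZVP.

How often such an estimate holds was counted on some computed cases of the class; for further cases it may hold less often.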